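`[CH:2]#[N+:3][NH-:6].COc1ccc([C:1]#[CH:7])cc1`

The ring to watch has five atoms at the saddle point, C1, C2, N3, N6 and C7, and they come from the two partners of this reaction: `[CH:2]#[N+:3][NH-:6].COc1ccc([C:1]#[CH:7])cc1>>COc1ccc(-[c:1]2[cH:2][n:3][nH:6][cH:7]2)cc1`. The partner `[CH:2]#[N+:3][NH-:6]` is a chain of three heavy atoms: C2 carries one hydrogen and a triple bond to N3, N3 carries the formal plus charge, and N6 carries one hydrogen and the formal minus charge. The other partner, `[CH:7]#[C:1]c1ccc(OC)cc1`, is a terminal alkyne: C7 is the end carbon with its hydrogen, and C1 is the inner carbon, which carries the para-methoxyphenyl group. The chain has two ends, C2 and N6, and the alkyne has two carbons, so two new bonds close a ring.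

Which end meets which carbon is read off the product, `COc1ccc(-[c:1]2[cH:2][n:3][nH:6][cH:7]2)cc1`. C2 is joined to C1, the carbon with the aryl group, and N6 is joined to C7, the end carbon. Two bonds form in this step, C2-C1 and N6-C7. Walking round the drawn product goes from C1 to C2, from C2 to N3, from N3 to N6, from N6 to C7, and from C7 back to C1. That ring has five atoms, three carbons and two neighbouring nitrogens, and the aryl group stands on C1, between C2 and C7. N6 keeps its hydrogen, N3 has none, and the formal charges of the chain are gone in the drawn product. Each hydrogen stays on the atom that carries it in the reactants. The methoxy group and the aryl ring stand outside the reacting atoms, and no bond of theirs changes.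

How high is the barrier to this ring closure?

No structure was relaxed in a solvent: each number there rests on single points at the gas-phase geometries and is set against the gas phase; energies are electronic, at B3LYP-D3(BJ)/def2-SVP, the barrier counted from the complex of the two partners; 0.5 kcal/mol or less counts as about the same. For the closure of this ring the calculation finds a barrier of 12.2 kcal/mol in the gas phase. In acetonitrile the conductor-like model raises the barrier by 1.2 kcal/mol and SMD raises it by 0.6 kcal/mol. In toluene the conductor-like model raises the barrier by 0.7 kcal/mol and SMD raises it by 0.4 kcal/mol: the second counts as about the same as in the gas phase. Between the two solvents in the conductor-like model the barrier differs by 0.5 kcal/mol, which counts as about the same. By charge is meant the IAO charge. The labelled atoms are the alkyne carbons C1 and C7 and the chain atoms C2, N3 and N6; the bonds that change at them are C2-C1 and N6-C7, both new, and N3-N6, C2-N3 and C1-C7, already present in the partners. Signs aside, the labelled atoms bear 0.18 e less charge at the transition state than at the reactant end of the path. In every 100 steps computed alike whose labelled atoms bear over 0.10 e less charge, signs aside, at the transition state, acetonitrile in the conductor-like model lowers the barrier in 31, raises it in 34 and leaves it about the same in 35: this step belongs to the 34 with the higher barrier; in SMD acetonitrile raises this step's barrier.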